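`N#C[C:6]1=[C:8](C#N)[C@@:7]2(C3CCC3)[CH:4]=[CH:5][C@@H:11]1[CH2:9][CH2:2]2`

Two cyano groups, on C6 and C8, and a cyclobutyl group, on C7, stand on reacting atoms in this reaction, drawn here with its labels: `N#C[C:6]1=[C:8](C#N)[C@@:7]2(C3CCC3)[CH:4]=[CH:5][C@@H:11]1[CH2:9][CH2:2]2>>N#C[c:6]1[c:8](C#N)[c:7](C2CCC2)[cH:4][cH:5][cH:11]1.[CH2:9]=[CH2:2]`. As drawn, from left to right, this step is a retro-Diels-Alder loss of an alkene from a bicyclooctadiene to an arene.

The reactant, `N#C[C:6]1=[C:8](C#N)[C@@:7]2(C3CCC3)[CH:4]=[CH:5][C@@H:11]1[CH2:9][CH2:2]2`, is a cage of three two-carbon bridges strung between two bridgehead carbons, C7 and C11. C7 carries the cyclobutyl group, a four-membered ring joined through one single bond, and C11 carries a hydrogen. The first bridge is made of C8 and C6, joined by a double bond, with one cyano group on each of these carbons; C8 is bonded to C7, and C6 to C11. The second bridge is made of C4 and C5, also joined by a double bond, with one hydrogen on each carbon; C4 is bonded to C7, and C5 to C11. The third bridge is saturated: two methylene carbons, C2 on C7 and C9 on C11. The bridgeheads C7 and C11 are both stereocentres as drawn.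

Two bonds break, C7-C2 and C11-C9, and both tie the saturated bridge to the cage. C9-C2 rises to a double bond, and those two methylene carbons leave as ethylene, `C=C`. The other six carbons, C7, C8, C6, C11, C5 and C4, make up the new benzene ring of `N#C[c:6]1[cH:11][cH:5][cH:4][c:7](C2CCC2)[c:8]1C#N`: C7-C8, C7-C4, C6-C11 and C11-C5 gain double-bond character, while C8-C6 and C5-C4, drawn double in the reactant, become bonds of that ring. Its carbons C6 and C8 bear the cyano groups, C7 bears the cyclobutyl group, and C4, C5 and C11 each bear a hydrogen. The cyclobutyl ring is drawn alike on both sides.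

Counted from the reactant at its lowest located minimum: electronic energies, gas phase, geometries from B3LYP-D3(BJ)/def2-SVP throughout. +3.2 kcal/mol: by so much this step's barrier moves from M06-2X/def2-TZVP, 32.0 kcal/mol, to ωB97M-V/def2-TZVP, 35.2 kcal/mol. Of its class 112 steps are computed alike: for them that move has a median of +3.2 kcal/mol, and eight of ten lie between +2.9 kcal/mol and +3.5 kcal/mol: this step lies inside that span. What to allow for on a next step of this class computed alike: 0.3 kcal/mol around the barrier at M06-2X/def2-TZVP with the class's median added, as in eight of ten or more of these steps. For this step too the sum came within the allowance: 35.2 kcal/mol, 0.0 kcal/mol from its barrier at ωB97M-V/def2-TZVP; taken as it is, the barrier at M06-2X/def2-TZVP misses that at ωB97M-V/def2-TZVP by 3.2 kcal/mol; this step is one of the 112 steps counted.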